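The question: what changes, bond by bond, when `[CH2:4]=[N+:6]([O-:9])C(C)(C)C` meets `[CH:1]#[C:2]SC`, and how far does the barrier of this step differ between two kinds of calculation?

In the nitrone, N6 carries a tert-butyl group and the formal positive charge, C4 is an unsubstituted methylene end doubly bonded to N6, and O9 carries the formal negative charge. In the alkyne, C2 carries a methylthio group through its sulfur, and C1 is the terminal carbon with its one hydrogen. The reaction as drawn is `CC(C)(C)[N+:6](=[CH2:4])[O-:9].CS[C:2]#[CH:1]>>CS[C:2]1=[CH:1][O:9][N:6](C(C)(C)C)[CH2:4]1`. The step drawn here, read from left to right, is a 1,3-dipolar cycloaddition of a nitrone to an alkyne.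

The nitrone reacts through the chain C4, N6, O9, and the alkyne through C2 and C1. Two bonds form. C4-C2 joins the methylene end of the nitrone to the sulfur-bearing alkyne carbon. O9-C1 joins the nitrone oxygen to the terminal alkyne carbon, the one with the hydrogen. C4-N6 drops to a single bond. C2-C1 drops to a double bond. At the saddle point the reacting atoms C4, N6, O9, C1 and C2 form a ring of five atoms. The tert-butyl group stays on N6 and the methylthio group stays on C2.

New in the product `CS[C:2]1=[CH:1][O:9][N:6](C(C)(C)C)[CH2:4]1` is a ring of five atoms, in which N6 and O9 remain joined. C1 now bears O9 as well as its hydrogen, C2 bears C4 as well as the sulfur, and C4 is a ring methylene between N6 and C2. The formal charges on N6 and O9 are gone.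

Gas phase, electronic energies, barriers from the separated molecules; the geometries come from B3LYP-D3(BJ)/def2-SVP. From B3LYP-D3(BJ)/def2-SVP to ωB97M-V/def2-TZVP this step's barrier goes from 5.4 kcal/mol to 10.2 kcal/mol: by +4.8 kcal/mol. For that change the class's median is +4.8 kcal/mol over 194 steps computed alike; eight of ten lie between +3.5 kcal/mol and +5.6 kcal/mol; this step lies inside that span. For a next step of this class computed alike: add the class's median to the barrier at B3LYP-D3(BJ)/def2-SVP and allow for 1.3 kcal/mol: so near the sum came to the barrier at ωB97M-V/def2-TZVP in eight of ten or more of these steps. For this step too the sum came within the allowance: 10.2 kcal/mol, 0.0 kcal/mol from its barrier at ωB97M-V/def2-TZVP.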